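Take the drawing first, and look at what sits on and next to the reacting atoms: `CC(C)[C@@H:4](C)[C:6](=O)[N:7]=[N+:8]=[N-:5]>>CC(C)[C@@H:4](C)[N:7]=[C:6]=O.[N:8]#[N:5]`. As drawn, from left to right, this step is a Curtius rearrangement. What do you see at C4? It is a stereocentre carrying a hydrogen, a methyl group and an isopropyl group, and its fourth bond goes to C6. And C6? It is a carbonyl carbon, with a double bond to its oxygen and a single bond to N7. From N7 you walk along the azide chain: N7 is double-bonded to N8, which carries the formal plus charge, and N8 is double-bonded to N5, which carries the formal minus charge. The left side is one molecule, an acyl azide. What stands on the right? You have two molecules: an isocyanate, and molecular nitrogen made of N8 and N5. Which bonds are new, and which are gone? C4-N7 is the new bond. C4-C6 breaks, and N7-N8 breaks. C6-N7 rises to a double bond, and C6 now stands between N7 and its oxygen with a double bond to each. N8-N5, double on the left, is triple on the right, and both formal charges are gone. Each reaction energy is taken between the separate, relaxed molecules of the two sides; electronic energies in the gas phase are used throughout; both levels are run on one set of geometries, from B3LYP-D3(BJ)/def2-SVP. From B3LYP/def2-SVP to B3LYP-D3(BJ)/def2-SVP this step's reaction energy goes from -48.7 kcal/mol to -45.9 kcal/mol: a shift of +2.8 kcal/mol. Over 224 counted steps of this class, the median shift is +3.2 kcal/mol, with eight of ten between +2.4 kcal/mol and +3.8 kcal/mol; this step is among those counted and lies inside that span. Given a further step of the class, the class's rule gives its reaction energy at B3LYP-D3(BJ)/def2-SVP as the one at B3LYP/def2-SVP plus 3.2 kcal/mol, usually to within 0.8 kcal/mol, that span's farthest reach from its median; what the margin covers is the shift's spread among the counted steps, not the error of either level. For this step the rule yields -48.7 kcal/mol plus 3.2 kcal/mol, that is -45.5 kcal/mol; the calculation at B3LYP-D3(BJ)/def2-SVP has -45.9 kcal/mol, a gap of 0.4 kcal/mol, inside the margin.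

How often such an estimate holds was counted on some computed cases of the class; for further cases it may hold less often.

On the same geometries the more reliable ωB97M-V/def2-TZVP gives this step a reaction energy of -54.4 kcal/mol.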